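On the left of `CC(C)CC[S@H+:6][SiH2-:7]>>CC(C)CC[S:6][SiH3:7]`, S6 bears three groups: an isopentyl chain attached through its methylene end, the hydrogen H6 and the silicon Si7, and Si7 bears two hydrogens besides S6. As drawn, from left to right, this step is a shift of a hydrogen from sulfur to silicon in the Lewis adduct of a silylene with a single thiol molecule, the second half of the insertion into the S-H bond, computed in the gas phase. The reactant `CC(C)CC[SH+:6][SiH2-:7]` is a neutral molecule drawn with two formal charges, a positive one on S6 and a negative one on Si7, and S6 is drawn as a stereocentre. The product `CC(C)CC[S:6][SiH3:7]` is a neutral sulfide with no formal charges: S6 bears the isopentyl chain and Si7, and Si7 bears three hydrogens. On the product side, Si7-H6 is the new bond and S6-H6 is gone, as H6 passes from S6 to Si7. The stereocentre drawn at S6 is absent from the product, where S6 has two substituents. Each reaction energy is taken between the reactant and the product, each at its lowest located minimum; the two levels differ in how the energy is computed, not in the structures: the geometries are those of B3LYP-D3(BJ)/def2-SVP; the comparison is of electronic energies in the gas phase. This step's reaction energy is -43.8 kcal/mol at B3LYP-D3(BJ)/def2-SVP and -44.8 kcal/mol at ωB97M-V/def2-TZVP; that is a shift of -1.0 kcal/mol. For this class (141 counted steps), the median shift is -1.7 kcal/mol and eight of ten fall between -2.5 kcal/mol and -0.9 kcal/mol; among those counted, this step lies inside that span. As to a further step of the class, its reaction energy at B3LYP-D3(BJ)/def2-SVP less 1.7 kcal/mol stands for the one at ωB97M-V/def2-TZVP, with a margin of 0.8 kcal/mol (how far that span reaches from its median); the margin is on the shift between the two levels alone, not on how accurate either level is. Worked on this step, -43.8 kcal/mol less 1.7 kcal/mol makes -45.5 kcal/mol; at ωB97M-V/def2-TZVP the calculation gives -44.8 kcal/mol; the two values lie 0.7 kcal/mol apart, inside the margin; the rule aside, 1.0 kcal/mol separates the value at B3LYP-D3(BJ)/def2-SVP from the value at ωB97M-V/def2-TZVP.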